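On seeing `CC(=O)Oc1ccc([C:3]#[N+:1][S-:2])cc1.Cl[C:5]#[CH:8]>>CC(=O)Oc1ccc(-[c:3]2[n:1][s:2][cH:8][c:5]2Cl)cc1`, the forecaster thought first of the ring that would close. As drawn, from left to right, this step is a 1,3-dipolar cycloaddition of a nitrile sulfide to an alkyne. Partner A is `CC(=O)Oc1ccc([C:3]#[N+:1][S-:2])cc1`, which bears N1, S2 and C3, and partner B is `[CH:8]#[C:5]Cl`, which bears C5 and C8.

I stop and read the drawing myself. In partner A, N1 sits between C3 and S2. N1 carries the formal positive charge and S2 the formal negative one. C3 carries a benzene ring, and that ring bears an ester group. In partner B, C5 keeps its chlorine and C8 keeps its hydrogen. Two bonds form: C3-C5 and S2-C8. The product ring has five members. That is all I can read off without help, so I go back to the forecast.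

The forecaster expected a strongly downhill step. It reasoned that the saddle point should therefore sit on the reactant side. The forecaster concluded that the transition state would be early.

For the barrier, the forecaster pictured partner A as a fragile, high-energy dipole with a small frontier gap. It reasoned that such a dipole would add to an alkyne readily. It thought the acetoxyphenyl group on C3 would change this only slightly. The forecaster assumed that partner B would help, since its triple bond should be exposed and somewhat electron-poor. The forecaster concluded that one figure for the barrier could be named from these points.

For the lengths, the forecaster reasoned that C3-C5 would join two small atoms. That contact should be the tighter of the two at the saddle point. It expected S2-C8 to stay longer, since sulfur should be large and soft and should reach out at long range.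

That is the forecast. I leave it there and take the calculation one question at a time.

I want energies now, so I fix the convention. The level is ωB97M-V/def2-TZVP//B3LYP-D3(BJ)/def2-SVP in the gas phase and the energies are given in electronic energy, unless something else is named; a barrier is counted from the separated molecules. What separates the two ends of the step? The calculation gives a reaction energy of -90.8 kcal/mol in electronic energy between the separate, relaxed molecules of the two sides at ωB97M-V/def2-TZVP//B3LYP-D3(BJ)/def2-SVP in the gas phase.

Now the climb. I begin with a barrier in electronic energy above the separated molecules at B3LYP-D3(BJ)/def2-SVP in the gas phase that comes to 8.5 kcal/mol. I can split that figure into its parts. The 12.2 kcal/mol of electronic energy to distort partner A, the 11.1 kcal/mol of electronic energy to distort partner B and the electronic interaction energy of -14.8 kcal/mol between them add up to the barrier of 8.5 kcal/mol in electronic energy above the separated molecules at B3LYP-D3(BJ)/def2-SVP in the gas phase. I commit to one figure for the height of the step: a barrier in electronic energy above the separated molecules at ωB97M-V/def2-TZVP//B3LYP-D3(BJ)/def2-SVP in the gas phase that comes to 12.3 kcal/mol. The blind forecast of 17.0 kcal/mol for the barrier in electronic energy above the separated molecules at ωB97M-V/def2-TZVP//B3LYP-D3(BJ)/def2-SVP in the gas phase came out 4.7 kcal/mol too high.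

Next the contacts, one at a time. For the carbon pair, the optimised structure has C3-C5 at 2.38 Å at the transition state. The forecast of 2.25 Å for C3-C5 came out 0.13 Å too short, which counts as a hit. Turning to sulfur, I read S2-C8 at 2.66 Å. The forecast of 2.55 Å for S2-C8 came out 0.11 Å too short, which counts as a hit. For scale, I set beside these C3-C5 at 1.45 Å at the product end of the path and S2-C8 at 1.72 Å.

Is this structure a true saddle point? It carries a single imaginary frequency of 395i cm-1. Of the stretching of the two forming bonds in the imaginary mode, C3-C5 makes up 79%. The path has a single stage.

Where does the charge go? I need a definition before I answer: by bond order is meant the Wiberg bond order in the IAO basis, by charge the IAO charge, at B3LYP-D3(BJ)/def2-SVP. On sulfur I compare S2 with a charge of -0.11 e at the reactant end of the path with S2 with a charge of 0.05 e at the transition state. On the alkyne side I compare C5 with a charge of -0.12 e at the reactant end of the path with C5 with a charge of -0.16 e at the transition state. Across the pair, partner A has given up 0.10 e of charge at the transition state, and partner B has taken up 0.10 e of charge at the transition state. The frontier orbitals come next. The gap from the HOMO of partner A to the LUMO of partner B at B3LYP-D3(BJ)/def2-SVP, 6.6 eV, is larger than the gap from the HOMO of partner B to the LUMO of partner A at B3LYP-D3(BJ)/def2-SVP, 5.6 eV.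

One question remains: how far have the bonds come? The saddle point shows a bond order of 0.21 for C3-C5 at the transition state and a bond order of 0.25 for S2-C8. Beside them stand a bond order of 2.18 for C3-N1 and a bond order of 2.57 for C5-C8. I put the two forming bonds on a scale. C3-C5 has covered 17% of the way to its product bond order, and S2-C8 has covered 21% of the way to its product bond order. At the transition state, S2-C8 and C3-C5 are about equally far along. On average the two forming bonds stand at 19% of their change in bond order at the transition state. The blind forecast that the transition state would be early holds: the saddle point is early.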